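Which bonds have to be made and broken, label by label, in `CC(C)C[C@@:8]1(C)[CH:7]=[CH:5][CH2:9][S:1]1(=O)=O>>CC(C)C/[C:8](C)=[CH:7]/[CH:5]=[CH2:9].O=[S:1]=O`?

The step drawn here, read from left to right, is a cheletropic loss of sulfur dioxide from a 3-sulfolene to a diene.

Two bonds break: C8-S1 and C9-S1. No new bond joins atoms that stand apart on the left. Among the carbons, C8-C7 rises to a double bond, C5-C9 rises to a double bond, and C7-C5 drops to a single bond.

The left side is one molecule, a five-membered ring of one sulfur and four carbons. S1 carries two doubly bonded oxygens, and its partners in the ring are C8 and C9. C8 bears a methyl group and an isobutyl group and is a stereocentre as drawn. C9 is a methylene carbon, while C7 and C5 each bear one hydrogen.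

The right side holds two molecules. One is the open-chain diene `[CH2:9]=[CH:5]/[CH:7]=[C:8](\C)CC(C)C`, with the carbon sequence C8, C7, C5, C9 and a methylene end at C9. The other is sulfur dioxide, `O=[S:1]=O`, made up of S1 and its two oxygens. In the diene, C8 is no stereocentre, and the C8-C7 double bond is drawn with the methyl group cis to C5.

The energies are electronic, in the gas phase; a reaction energy is the difference between the separate, relaxed molecules of the two sides; the geometries come from B3LYP-D3(BJ)/def2-SVP and stay the same at both levels.

At B3LYP-D3(BJ)/def2-SVP this step's reaction energy is 9.6 kcal/mol; at B3LYP-D3(BJ)/def2-TZVP it is 10.0 kcal/mol: a shift of +0.4 kcal/mol.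

Within the class, over 493 counted steps, the shift has a median of +4.1 kcal/mol, eight of ten from +2.3 kcal/mol to +5.6 kcal/mol; this step, one of those counted, lies under that span.

With a further step of this class in hand, the reaction energy at B3LYP-D3(BJ)/def2-TZVP is estimated as the one at B3LYP-D3(BJ)/def2-SVP plus 4.1 kcal/mol, allowing 1.8 kcal/mol (how far the span above reaches from its median); the margin is on the shift between the two levels alone, not on how accurate either level is.

Applied to this step, the rule turns 9.6 kcal/mol into 13.7 kcal/mol (plus 4.1 kcal/mol); the value computed at B3LYP-D3(BJ)/def2-TZVP is 10.0 kcal/mol, 3.7 kcal/mol away, outside the margin.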